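A: Here is the molecule, drawn in full: `[CH3:3][c:9]1[c:6](-[n:4]2[c:1](nc[cH:7]2)[CH3:8])[cH:5]cc(c1)C(c1c(CC)[nH]c(O)n1)=O`

B: Take it from the ethyl end. The ethyl group sits on a five-membered ring with two nitrogens, one of them bearing a hydrogen, and the carbon between those nitrogens carries a hydroxy group. The next ring carbon holds a ketone, and the ketone leads on to a benzene ring. Directly opposite the ketone on that benzene ring stands C6, and C6 is bonded to N4 of a second five-membered ring, an imidazole. C5 and C9 are the ring neighbours of C6, while C1 and C7 are the ring neighbours of N4.

A: What happens at N4-C6?

B: No bond forms or breaks: this is a turn around the bond that joins two aromatic rings, through the plane.

A: Which groups sit around that bond?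

B: Next to the axis, C9 bears a methyl group, C5 bears a hydrogen, C1 bears a methyl group and C7 bears a hydrogen.

A: Where do the numbers come from?

B: The origin of both energies and geometries is OrbMol v2, a neural network potential.

A: Which atoms meet during the passage?

B: At the top C1 faces C5 and C7 faces C9.

A: The forecaster began with the drawing and the motion alone, and judged that the methyl groups flanking the bond outweighed any gain from conjugation, placing the rings a little short of perpendicular at the outset, with some tilting to ease the contacts. The nitrogen's lone pair was already committed to the aromatic sextet of the imidazole, and the electron-poor benzene ring with its ketone stood to gain only weakly from lying in one plane. This passage seemed the kinder of the two planar arrangements, as each methyl met a hydrogen instead of the other methyl, though those meetings still looked serious. Relief was pictured as in-plane splaying, bending at N4 and C6, and some puckering of the rings. A five-membered ring held its substituents further apart than a six-membered ring, and the forecaster therefore put the barrier clearly below that of a comparable dimethyl biaryl, with a little help from conjugation regained in the plane. The distant ketone and the hydroxy imidazole were given little weight.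

B: Now the calculation. The twist of one ring against the other reads 0° at the top, against about 90° at the outset and about 85° at the finish. The guess for the twist at the start, 80°, lay about 10° too narrow.

A: Which contacts tighten?

B: Where C1 passes C5, H8···H5 closes to 1.98 Å at the top. On the edge where C7 faces C9, the closest contact at the top is H7···H3 at 1.96 Å.

A: How does the frame around the bond respond?

B: The dihedral angle C1-N4-C6-C9 is 180° at the top. The angle N4-C6-C5 goes from 119° through 118° at the top to 119°. N4-C6 is 1.43 Å at all three points.

A: What does the passage cost?

B: The measure is gas-phase electronic energy, from the starting minimum. The molecule makes a climb of 12.2 kcal/mol to the saddle point. The path began from one starting conformer. For the barrier the forecast stood at 11.0 kcal/mol, 1.2 kcal/mol too low.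

A: What stands behind those energies?

B: The potential approximates ωB97M-V in def2-TZVPD.

A: How do the two ends compare?

B: End minus start comes to 0.0 kcal/mol, and the two count as level.

A: And the other passage?

B: Only this passage was computed, not the one that brings C1 past C9.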